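In `O=[C:2]1[CH2:8][C:7](c2ccc(F)cc2)=[C:9](C(F)(F)F)[CH2:1][O:3]1>>O=[C:2]=[O:3].Fc1ccc([C:7](=[CH2:8])[C:9](C(F)(F)F)=[CH2:1])cc1`, the bonds C8-C2 and C1-O3 have to break: what becomes of the atoms around them, and what barrier does the step carry?

The step drawn here, read from left to right, is a retro-hetero-Diels-Alder loss of carbon dioxide from a 3,6-dihydro-2-pyranone to a diene.

The reactant `O=[C:2]1[CH2:8][C:7](c2ccc(F)cc2)=[C:9](C(F)(F)F)[CH2:1][O:3]1` has a six-membered ring of five carbons and one oxygen, running C2, C8, C7, C9, C1, O3. C2 is the carbonyl carbon of a cyclic ester: it carries a doubly bonded oxygen outside the ring and is bonded to the ring oxygen O3 and to the methylene carbon C8. O3 links C2 to a second methylene carbon, C1. C7 and C9 are the alkene carbons of the ring, with C8 attached to C7 and C1 attached to C9. C7 bears a para-fluorophenyl group, C9 bears a trifluoromethyl group, and C8 and C1 bear two hydrogens each.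

Two bonds break, C8-C2 and C1-O3, and these two cuts divide the ring into two molecules. One piece holds C2 with its two oxygens, and the other holds the four carbons C8, C7, C9 and C1. In the first piece O3-C2 rises to a double bond, which gives carbon dioxide, `O=C=O`. In the second piece C8-C7 and C9-C1 each rise to a double bond, and C7-C9 drops to a single bond. That piece is the diene `[CH2:8]=[C:7]([C:9](=[CH2:1])C(F)(F)F)c1ccc(F)cc1`, with C8 and C1 now as its two methylene ends, the para-fluorophenyl group still on C7 and the trifluoromethyl group still on C9.

Barriers from the reactant at its lowest located minimum, in electronic energy, in the gas phase, on geometries optimised at B3LYP-D3(BJ)/def2-SVP.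

This step's barrier reads 45.2 kcal/mol at M06-2X/def2-TZVP and 43.7 kcal/mol at ωB97M-V/def2-TZVP, a move by -1.5 kcal/mol.

Over 476 steps of the class, computed alike, that change has a median of -1.4 kcal/mol; its middle eight tenths run from -1.8 kcal/mol to -0.9 kcal/mol: this step lies inside that span.

A next step of this class computed alike: its barrier at M06-2X/def2-TZVP plus the class's median, give or take 0.5 kcal/mol, is what to expect at ωB97M-V/def2-TZVP: it held in eight of ten or more of these steps.

Tried on this step: 43.8 kcal/mol expected, 43.7 kcal/mol found at ωB97M-V/def2-TZVP: off by 0.1 kcal/mol, inside the allowance.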